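How far apart are the two reacting carbons at the transition state of this step, and how high is its barrier? The step is drawn as `C[C@]12CCC[C@](OC(C(F)(F)F)=O)(C)[C@H]1C[C@@H](CC2)[C:5](C=O)=[CH2:4].C1C[CH:8]CCC1>>C([C:5]([C@H]1C[C@H]2[C@@](CC1)(CCC[C@@]2(C)OC(C(F)(F)F)=O)C)[CH2:4][CH:8]1CCCCC1)=O`. What happens here is an addition of a carbon radical at the methylene carbon of an alkene that bears a carbonyl group.

The substrate is built on two fused six-membered rings. One ring carries a methyl group and a trifluoroacetate ester on a single carbon, and a second methyl group sits on a ring-fusion carbon. The other ring carries the alkene side chain. In that side chain, C5 is bonded to a ring carbon, to the aldehyde group and, by the double bond, to C4, a bare methylene end. C8 is the carbon of the cyclohexyl radical that carries the unpaired electron. Comparing the two sides, one bond forms, C4-C8, and none breaks. C4-C5 turns into a single bond. In the product, C5 is drawn as the radical carbon.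

How long is C4-C8 in the transition structure, and how much has C4-C5 stretched there? In the reactant, the alkene bond has a C4-C5 distance of 1.33 Å at the path's reactant end. The transition state shows a C4-C8 distance of 2.37 Å in the transition state and C4-C5 at 1.35 Å in the transition state. The product has a C4-C8 distance of 1.55 Å in the path's last minimum and C4-C5 at 1.49 Å in the path's last minimum.

What is the barrier, and where does the step finish? For the energies, barriers start from the two partners' complex, as gas-phase electronic energy. The origin of both energies and geometries is the neural network potential OrbMol v2. The addition has a barrier that comes to 4.0 kcal/mol. The step comes out with a reaction energy of -30.6 kcal/mol between the two end minima. The barrier starts from a single arrangement and conformer of the partners, and a lower one may exist. The potential approximates ωB97M-V/def2-TZVPD.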